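What happens in this step, and how far does its barrier depend on the calculation that gives it?

Begin with the groups on the reacting atoms, as drawn: `COC(=O)[c:6]1c(=O)o[cH:7][cH:8][cH:4]1.C[C:1]([N+](=O)[O-])=[CH2:5]>>COC(=O)[C@@:6]12C(=O)O[C@@H:7]([CH:8]=[CH:4]1)[CH2:5][C@@:1]2(C)[N+](=O)[O-]`. As drawn, from left to right, this step is a Diels-Alder reaction of a 2-pyrone with an alkene. In the pyrone `COC(=O)[c:6]1[cH:4][cH:8][cH:7]oc1=O`, C6 carries the methyl ester group and is bonded to the lactone carbonyl carbon of the ring. The other reacting atom of the ring, C7, carries one hydrogen and is bonded to the ring oxygen. Between these two atoms lie C4 and C8, each with one hydrogen, and the two carbon-carbon double bonds of the ring are C6-C4 and C8-C7. In the alkene `[CH2:5]=[C:1](C)[N+](=O)[O-]`, C1 carries a methyl group and a nitro group, and C5 is a methylene end.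

Two bonds form: C6-C1 joins the ester-bearing ring carbon to the substituted alkene carbon, and C7-C5 joins the ring carbon beside the oxygen to the methylene end. In the same step C1-C5 drops to a single bond, C6-C4 drops to a single bond, C8-C7 drops to a single bond, and C4-C8 rises to a double bond. What is new in the product is a six-membered carbon ring of C6, C1, C5, C7, C8 and C4, spanned from C6 to C7 by the lactone unit. C6 now bears four carbon substituents, C1 bears its methyl and nitro groups between C6 and C5, and C5 is a ring methylene linked to C7.

Barriers from the separated molecules, in electronic energy, in the gas phase, on geometries optimised at B3LYP-D3(BJ)/def2-SVP. This step's barrier reads 9.3 kcal/mol at B3LYP-D3(BJ)/def2-SVP and 15.6 kcal/mol at B3LYP-D3(BJ)/def2-TZVP, a move by +6.3 kcal/mol. Its class, 180 steps computed alike, has a median of +4.8 kcal/mol for that change, with eight of ten from +4.0 kcal/mol to +6.1 kcal/mol: this step lies over the upper end of that span. The barrier at B3LYP-D3(BJ)/def2-TZVP of a next step computed alike is estimated by its barrier at B3LYP-D3(BJ)/def2-SVP with the class's median added, give or take 1.3 kcal/mol: the sum lay that near in eight of ten or more of the steps counted. Left as it stands, this step's 9.3 kcal/mol at B3LYP-D3(BJ)/def2-SVP lies 6.3 kcal/mol from its barrier at B3LYP-D3(BJ)/def2-TZVP; adding the median gives 14.1 kcal/mol and leaves 1.5 kcal/mol: outside the allowance. The 180 steps counted include this step.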